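You asked: how high is the barrier for this ring closure, and what does its transition state look like?

Let us start with what the forecaster could see before any calculation: the structures, the bonds that change, the level, the medium and the question. What it could not see was any energy, any distance or any bond order. The drawing is this: `[N-:9]=[N+:6]=[O:1].CCC/[CH:3]=[CH:7]\C>>CCC[C@H:3]1[N:9]=[N:6][O:1][C@H:7]1C`. The step drawn here, read from left to right, is a 1,3-dipolar cycloaddition of nitrous oxide to an alkene. Partner A is `[N-:9]=[N+:6]=[O:1]`, which bears O1, N6 and N9, and partner B is `C/[CH:7]=[CH:3]\CCC`, which bears C3 and C7.

Read the labelled atoms off that drawing slowly. N6 stands in the middle of the three-atom chain, with N9 and O1 at its two ends. C3 carries the propyl group and C7 carries the methyl group. Two bonds form, O1-C7 and N9-C3. The C7-C3 double bond drops to a single bond, and O1-N6 drops to a single bond as well. The new ring runs C3, N9, N6, O1, C7, so it has five atoms.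

From these structures the forecaster reasoned that nitrous oxide should be a very reluctant dipole. It expected the pi system of that molecule to be strongly bound and the ring it closes to be weak. The forecaster thought the two alkyl groups would make the alkene a slightly better partner. It judged that their net effect on the barrier would be small. The forecaster inferred a figure for the barrier from that reluctance.

For the lengths, the forecaster reasoned that the terminal nitrogen would be the softer end of the dipole. It expected the oxygen end to trail on account of its tightly bound lone pairs. It guessed a length for each forming bond, with N9-C3 the shorter of the two. The forecaster concluded that the transition state should be central, with a reaction only modestly exothermic and a hard climb.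

Now we can take these points one at a time, beginning with the energy. Here is the footing for the numbers: what follows is electronic energy at ωB97M-V/def2-TZVP on geometries from B3LYP-D3(BJ)/def2-SVP in the gas phase, with each barrier counted from the separated molecules, wherever nothing else is named. The path has a single stage. The climb comes out as a 27.9 kcal/mol barrier above the separated molecules, in electronic energy at ωB97M-V/def2-TZVP//B3LYP-D3(BJ)/def2-SVP in the gas phase. The blind forecast of 29.0 kcal/mol for the barrier in electronic energy above the separated molecules at ωB97M-V/def2-TZVP//B3LYP-D3(BJ)/def2-SVP in the gas phase turned out 1.1 kcal/mol too high, which counts as a hit. For the whole step the calculation arrives at a -14.3 kcal/mol reaction energy between the separate, relaxed molecules of the two sides, in electronic energy at ωB97M-V/def2-TZVP//B3LYP-D3(BJ)/def2-SVP in the gas phase.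

Next come the distances between the atoms that are joining. The optimised structure has an O1-C7 distance of 2.11 Å at the transition state, and the forecast of 2.32 Å for O1-C7 turned out 0.21 Å too long. The other forming bond shows an N9-C3 distance of 2.02 Å. The forecast of 2.20 Å for N9-C3 turned out 0.18 Å too long. For comparison, the closed ring has an O1-C7 distance of 1.45 Å at the product end of the path and an N9-C3 distance of 1.48 Å.

Lengths are one way to look at a bond, and orders and charges are another; here the bond orders are of Wiberg's kind, in the IAO basis and the charges are IAO charges, at B3LYP-D3(BJ)/def2-SVP. On the charge between the two molecules, partner A has taken up 0.19 e of charge at the transition state, and partner B has given up 0.19 e of charge at the transition state. Atom by atom, C7 carries -0.14 e on C7 at the reactant end of the path and -0.06 e on C7 at the transition state. The bonds already present in the two molecules show O1-N6 with a bond order of 1.39, C7-C3 with a bond order of 1.46 and N9-N6 with a bond order of 2.08. Turning to the new bonds, the bond order of O1-C7 at the transition state, 0.32, is smaller than that of N9-C3, 0.43. In terms of progress, O1-C7 stands at 34% of its change in bond order at the transition state, and N9-C3 stands at 45% of its change in bond order. Across the pair, the two forming bonds have made 40% of their change in bond order on average. As to where the saddle point stands on the path, the blind forecast that the transition state would be central does not hold: the transition state is early.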